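As drawn in `COc1ccc[c:5]([O:1]/[C:6](C)=[N:9]/C)c1>>COc1ccc[c:5]([N:9](C)[C:6](C)=[O:1])c1`, a methyl group sits on C6 and another methyl group on N9, while C5, a carbon of a benzene ring, carries O1. The step drawn here, read from left to right, is a Chapman rearrangement. The reactant is an aryl imidate: C6 is joined to O1 by a single bond and to N9 by a double bond, and its third neighbour is the methyl group. N9 has two neighbours, C6 and its methyl group, and O1 links C6 to the ring. Each of the two ring carbons next to C5 bears a hydrogen atom. A methoxy group stands meta to C5, and none of its bonds changes in this step. Neither O1 nor N9 carries a hydrogen atom, so the step involves no proton. C5-N9 forms and C5-O1 breaks, so C5 exchanges an oxygen neighbour for a nitrogen neighbour. O1-C6 rises to a double bond, and C6-N9 drops to a single bond. O1 and N9 are both joined to C6 in the reactant, so the aryl group passes between two atoms attached to one carbon, and reactant and product are isomers. What is new in the product is a tertiary amide: N9 now bears the aryl ring, its methyl group and C6, and C6 bears O1 as a carbonyl oxygen. On geometries from B3LYP-D3(BJ)/def2-SVP throughout: electronic energies in the gas phase, with barriers from the reactant at its lowest located minimum. This step's barrier reads 41.4 kcal/mol at B3LYP-D3(BJ)/def2-SVP and 39.6 kcal/mol at ωB97M-V/def2-TZVP, a move by -1.8 kcal/mol. For that change the class's median is +0.3 kcal/mol over 102 steps computed alike; eight of ten lie between -0.8 kcal/mol and +1.2 kcal/mol; this step lies under the lower end of that span. The class's median move, +0.3 kcal/mol, is small: what counts on a next step of this class computed alike is the allowance: the barrier at B3LYP-D3(BJ)/def2-SVP with the median added came within 1.1 kcal/mol of the barrier at ωB97M-V/def2-TZVP in eight of ten or more of these steps. Held against this step: the sum, 41.7 kcal/mol, lies 2.1 kcal/mol from the barrier at ωB97M-V/def2-TZVP, 39.6 kcal/mol: outside the allowance.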